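In `C[N+:6]([B-:9](Cl)(Cl)[CH2:4][CH:8]=[CH2:7])=[CH2:2]>>C[N:6]([B:9](Cl)Cl)[CH2:2][CH2:7][CH:8]=[CH2:4]`, two chlorine atoms sit on boron B9, a methyl group sits on nitrogen N6, and the imine carbon C2 is a methylene end with two hydrogens.

The step drawn here, read from left to right, is a transfer of the allyl group from boron to the imine carbon within the adduct of an allylborane with an imine, over a ring of six, giving an aminoborane.

The reactant `[CH2:7]=[CH:8][CH2:4][B-:9](Cl)(Cl)[N+:6](=[CH2:2])C` is a single molecule, an adduct in which B9 is bonded to N6, with a formal negative charge on B9 and a formal positive charge on N6. Its allyl chain runs from C4, the carbon on boron, through C8 to the terminal carbon C7, and its carbon-carbon double bond lies between C8 and C7. The product `[CH2:4]=[CH:8][CH2:7][CH2:2][N:6](C)[B:9](Cl)Cl` is also a single molecule, the aminoborane, drawn with no formal charges. Its chain runs from N6 through C2, C7 and C8 to the terminal carbon C4. The new bond on the product side is C7-C2, which joins the allyl chain to the imine carbon, and C4-B9 is gone. C8-C4 rises to a double bond, C7-C8 drops to a single bond, and N6-C2 drops to a single bond.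

A reaction energy here is the product side's energy less the reactant side's, taken between the reactant and the product, each at its lowest located minimum; the class is one in which one molecule becomes another; a single level serves throughout, B3LYP-D3(BJ)/def2-SVP in the gas phase, for geometries and harmonic frequencies too; free energies are for ideal gases at 298.15 K, each species at 1 atm; the entropy term of a correction is minus that temperature times the change of entropy, so a loss of entropy gives it a plus sign. This step's reaction energy is -22.3 kcal/mol in electronic energy and -21.7 kcal/mol in free energy: a correction of +0.6 kcal/mol. This correction is made of +1.4 kcal/mol in zero-point energy and thermal enthalpy and -0.8 kcal/mol in the entropy term. For the 17,607 computed steps of whatever class in which one molecule becomes another, the largest with 26 non-hydrogen atoms, the corrections have +0.1 kcal/mol as their median, and four in five of them lie from -1.6 kcal/mol to +3.1 kcal/mol; without a class to go by, the rule by the count of molecules gives the estimate: the electronic reaction energy itself, with a margin of 3.0 kcal/mol. In this one class 192 steps are counted: median correction +1.5 kcal/mol, four fifths of them between +0.5 kcal/mol and +2.6 kcal/mol; this step's own correction lies inside that range. The class's rule gives a further step's reaction energy in free energy as its electronic reaction energy plus 1.5 kcal/mol, and its margin is 1.1 kcal/mol, that range's farthest reach from its median, which covers at least four in five of the counted steps; a margin here is on the correction alone, not on the reaction energy's own accuracy; 1.1 kcal/mol on a median correction of 1.5 kcal/mol: more than half: what the class adds for a further step is the direction of the correction more than a number. On this step the rule by the count of molecules adds nothing: -22.3 kcal/mol against -21.7 kcal/mol computed, 0.6 kcal/mol apart, inside the count's margin of 3.0 kcal/mol. By the class's median, -22.3 kcal/mol plus 1.5 kcal/mol, the estimate for this step is -20.8 kcal/mol: a gap of 0.9 kcal/mol to the computed -21.7 kcal/mol, inside the class's margin of 1.1 kcal/mol; the nearer estimate is the one by the count of molecules.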